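Look at what sits on the reacting atoms in `C[N:7]=[N+:5]=[N-:2].Clc1ccc([C:9]#[CH:1])cc1>>C[n:7]1[n:5][n:2][cH:1][c:9]1-c1ccc(Cl)cc1`. N7 carries a methyl group, C9 carries a chlorophenyl ring, and C1 carries a hydrogen. Which bonds must form? N7-C9 forms and N2-C1 forms. The product holds a five-membered ring, and you can see that the methyl group and the chlorophenyl ring end up on neighbouring ring atoms.

As drawn, from left to right, this step is a 1,3-dipolar cycloaddition of an azide to an alkyne.

From these structures alone, how high should the climb be? The forecaster reasoned that both partners would give up their closed-shell pi systems on the way to a distorted transition state. It thought the azide would have to bend considerably. It reasoned that conjugation of the chlorophenyl ring with the triple bond should trim the barrier slightly. The meeting of the methyl group and that ring at N7-C9 should add a little back. And how far down should the product lie? The forecaster argued that weak pi bonds would give way to strong sigma bonds. It expected the new ring and its conjugation with the aryl group to add further stabilisation.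

Now to the calculation, and you need one convention for what comes: the setting, unless another is named: electronic energy, ωB97M-V/def2-TZVP//B3LYP-D3(BJ)/def2-SVP, the gas phase, with a barrier measured from the separated molecules.

So what does the saddle point cost you? The calculation arrives at a 19.0 kcal/mol barrier above the separated molecules, in electronic energy at ωB97M-V/def2-TZVP//B3LYP-D3(BJ)/def2-SVP in the gas phase. The blind forecast of 25.0 kcal/mol for the barrier in electronic energy above the separated molecules at ωB97M-V/def2-TZVP//B3LYP-D3(BJ)/def2-SVP in the gas phase turned out 6.0 kcal/mol too high.

Now ask where the count begins. Your two partners can first settle into a complex, and counting from there gives a 23.5 kcal/mol barrier above the complex of the two partners, in electronic energy at ωB97M-V/def2-TZVP//B3LYP-D3(BJ)/def2-SVP in the gas phase. How far apart do the two starting points lie on the geometry's own level? Counted from the complex of the two partners the barrier in electronic energy at B3LYP-D3(BJ)/def2-SVP in the gas phase is 6.1 kcal/mol higher than counted from the separated molecules. The depth of the complex is no sharp number here: in a double-zeta basis close partners borrow each other's basis functions, and that lowers both the complex and the transition state by a few kcal/mol against the separated molecules.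

Next, keep the geometries and change the method. On the geometries optimised at B3LYP-D3(BJ)/def2-SVP, the saddle point's and those of the minima on both sides, the barrier in electronic energy above the separated molecules in the gas phase comes to 13.4 kcal/mol at B3LYP-D3(BJ)/def2-SVP, 12.2 kcal/mol at B3LYP-D3(BJ)/6-31G(d), 17.2 kcal/mol at B3LYP-D3(BJ)/def2-TZVP, 16.2 kcal/mol at PBE0-D3(BJ)/def2-TZVP and 19.0 kcal/mol at ωB97M-V/def2-TZVP. What does each change do against the geometry's own level? Change the basis set one way, and from B3LYP-D3(BJ)/def2-SVP to B3LYP-D3(BJ)/6-31G(d)//B3LYP-D3(BJ)/def2-SVP the barrier, counted from the separated molecules, falls by 1.2 kcal/mol; both barriers are in electronic energy in the gas phase. Change it the other way, and from B3LYP-D3(BJ)/def2-SVP to B3LYP-D3(BJ)/def2-TZVP//B3LYP-D3(BJ)/def2-SVP the barrier, counted from the separated molecules, rises by 3.8 kcal/mol; both barriers are in electronic energy in the gas phase. Change the functional as well, and from B3LYP-D3(BJ)/def2-SVP to PBE0-D3(BJ)/def2-TZVP//B3LYP-D3(BJ)/def2-SVP the barrier, counted from the separated molecules, rises by 2.8 kcal/mol; both barriers are in electronic energy in the gas phase.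

Where does the step lead you? The path ends with a reaction energy that comes to -69.7 kcal/mol between the minima at the two ends of the path, in electronic energy at ωB97M-V/def2-TZVP//B3LYP-D3(BJ)/def2-SVP in the gas phase. The same path carries a reaction energy that comes to -67.7 kcal/mol between the minima at the two ends of the path, in electronic energy at B3LYP-D3(BJ)/def2-SVP in the gas phase. The calculation also finds a reaction energy that comes to -74.2 kcal/mol between the separate, relaxed molecules of the two sides, in electronic energy at ωB97M-V/def2-TZVP//B3LYP-D3(BJ)/def2-SVP in the gas phase. The blind forecast of -60.0 kcal/mol for the reaction energy in electronic energy between the separate, relaxed molecules of the two sides at ωB97M-V/def2-TZVP//B3LYP-D3(BJ)/def2-SVP in the gas phase turned out 14.2 kcal/mol too high.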